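Look at `Br[C:2]([CH:8]=[CH2:4])=[CH2:6].Fc1ccc(C[CH:7]=[O:5])cc1>>Fc1ccc(C[C@@H:7]2[CH2:6][C:2](Br)=[CH:8][CH2:4][O:5]2)cc1`, and start with what sits on the reacting atoms. On the left, C2 carries the bromine and is bonded to the methylene end C6 and to C8, and C8 is bonded to the methylene end C4. In the other molecule, C7 is the aldehyde carbon: it carries O5, one hydrogen and a methylene group leading to the fluorinated benzene ring. What changes on the way to the right? C6-C7 and C4-O5 are new bonds, so a six-membered ring closes. In that ring C2-C8 rises to a double bond, while C6-C2, C8-C4 and C7-O5 each drop to a single bond. As drawn, from left to right, this step is a hetero-Diels-Alder reaction of a diene with a heterodienophile. At the transition state the reacting atoms form a ring of six atoms, and its shape is endo.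

Now, how high is the barrier? And when you quote it, which kind of energy do you mean, and from which starting point do you count? What follows is electronic energy at ωB97M-V/def2-TZVP on geometries from B3LYP-D3(BJ)/def2-SVP in the gas phase, with each barrier counted from the separated molecules, wherever nothing else is named. For this saddle point the calculation gives a 23.6 kcal/mol barrier at ωB97M-V/def2-TZVP//B3LYP-D3(BJ)/def2-SVP in the gas phase, in electronic energy, above the separated molecules.

Take the kinds of energy in turn. Zero-point energy is the vibrational energy that a molecule retains even in its lowest vibrational state. With it included, you have a 25.6 kcal/mol barrier at ωB97M-V/def2-TZVP//B3LYP-D3(BJ)/def2-SVP in the gas phase, in electronic energy with zero-point energy, above the separated molecules. Enthalpy comes next, with a 24.7 kcal/mol barrier at ωB97M-V/def2-TZVP//B3LYP-D3(BJ)/def2-SVP in the gas phase, in enthalpy, above the separated molecules. And free energy? Here you meet a 39.7 kcal/mol barrier at ωB97M-V/def2-TZVP//B3LYP-D3(BJ)/def2-SVP in the gas phase, in free energy (harmonic, 1 atm), above the separated molecules. What about the treatment of the low modes? That version stands at a 40.4 kcal/mol barrier at ωB97M-V/def2-TZVP//B3LYP-D3(BJ)/def2-SVP in the gas phase, in free energy (low modes after Grimme, 1 atm), above the separated molecules. And the standard state? Switch it as well and you arrive at a 38.5 kcal/mol barrier at ωB97M-V/def2-TZVP//B3LYP-D3(BJ)/def2-SVP in the gas phase, in free energy (low modes after Grimme, 1 M), above the separated molecules. The harmonic treatment at that standard state comes to a 37.8 kcal/mol barrier at ωB97M-V/def2-TZVP//B3LYP-D3(BJ)/def2-SVP in the gas phase, in free energy (harmonic, 1 M), above the separated molecules.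

From where is the barrier counted? The two partners also form a complex, and from that minimum the calculation finds a 27.1 kcal/mol barrier at ωB97M-V/def2-TZVP//B3LYP-D3(BJ)/def2-SVP in the gas phase, in electronic energy, above the complex of the two partners. How far apart do the two zeros lie? Counted from the complex of the two partners the barrier in electronic energy at B3LYP-D3(BJ)/def2-SVP in the gas phase is 5.2 kcal/mol higher than counted from the separated molecules. One caution: in a basis of this size each partner borrows the other's basis functions once the two are close, which lowers the complex and the transition state by a few kcal/mol against the separated molecules (basis-set superposition).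

Where does the step lead? The step has a -23.5 kcal/mol reaction energy at B3LYP-D3(BJ)/def2-SVP in the gas phase, in electronic energy, between the minima at the two ends of the path. The path ends with a -25.1 kcal/mol reaction energy at ωB97M-V/def2-TZVP//B3LYP-D3(BJ)/def2-SVP in the gas phase, in electronic energy, between the minima at the two ends of the path.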